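`Fc1c(F)c(F)c(/[N:4]=[CH:3]/[C:5]2=[C:9]([CH3:1])CCC2)c(F)c1F`

Notes to self, one hydrogen shift. Start with what sits where. N4 carries a pentafluorophenyl ring and is double-bonded to C3, which bears one hydrogen. C3 hangs on C5, and C5 is double-bonded to C9. Both of these alkene carbons belong to a five-membered carbon ring. C9 also carries the methyl carbon C1, and H1 is one of the hydrogens on that methyl.

The step as drawn: `Fc1c(F)c(F)c(/[N:4]=[CH:3]/[C:5]2=[C:9]([CH3:1])CCC2)c(F)c1F>>Fc1c(F)c(F)c([NH:4]/[CH:3]=[C:5]2/CCC[C:9]2=[CH2:1])c(F)c1F`.

The step drawn here, read from left to right, is a [1,5] sigmatropic shift of hydrogen from a methyl group, cis to the imine carbon and facing the lone pair of nitrogen, to the nitrogen of a 1-azadiene, giving a dienamine.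

Reading the drawing, H1-N4 forms and H1-C1 breaks. C3-N4 and C9-C5 drop to single bonds, while C1-C9 and C5-C3 rise to double bonds.

From the structures alone the forecaster reasoned that a single pericyclic transition state would carry the hydrogen across in one continuous stage. It reasoned that the same electron reorganisation would couple the breaking and the forming bond, and that neither should run ahead of the other. The hydrogen should be shared between C1 and N4 at the saddle point, and the transition state should lie near the middle of the path. The forecaster expected a barrier in the usual range for hydrogen shifts of this type, because the carbon-hydrogen bond should weaken before the nitrogen-hydrogen bond could compensate. It also reasoned that the cyclic arrangement would bend the hydrogen out of ideal overlap.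

Time for the calculation. The level is B3LYP-D3(BJ)/def2-SVP in the gas phase, the energies are given in electronic energy and a barrier is counted from the minimum at the reactant end of the path, unless something else is named. The bond orders are of Wiberg's kind, in the IAO basis and the charges are IAO charges.

Where does the transition state lie? The transition state lies at 44% of the stretch of the path in which the bonds change. The atoms to look at there are H1, C1 and N4: at 44% of the stretch of the path in which the bonds change, the electronic energy at B3LYP-D3(BJ)/def2-SVP in the gas phase is 26.1 kcal/mol above the minimum at the reactant end of the path, with H1-N4 at 1.34 Å (bond order 0.43), H1-C1 at 1.40 Å (0.44). Position of the transition state: the blind forecast that the transition state would be central holds: at the transition state the two forming and breaking bonds stand, on average, at 51% of their change in bond order; under 40% counts as early and over 60% as late, so it is central; the per cent of the stretch measures something else, the place on the way.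

Do H1-N4 and H1-C1 move in one go, or one behind the other? H1-N4 is half changed at 44% of the stretch of the path in which the bonds change, and H1-C1 is half changed at 42% of that stretch. As for the sequence, the blind forecast that the two bonds would change together along the path is left without a verdict here.

How high is that saddle point? The calculation gives a 29.7 kcal/mol barrier at ωB97M-V/def2-TZVP//B3LYP-D3(BJ)/def2-SVP in the gas phase, in electronic energy, above the minimum at the reactant end of the path. Beside it stands a 26.1 kcal/mol barrier at B3LYP-D3(BJ)/def2-SVP in the gas phase, in electronic energy, above the minimum at the reactant end of the path. The blind forecast of 32.0 kcal/mol for the barrier in electronic energy above the minimum at the reactant end of the path at B3LYP-D3(BJ)/def2-SVP in the gas phase proved 5.9 kcal/mol too high. The blind forecast that the path would run in one stage holds: the path runs in one stage.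

Then back to H1-N4 and H1-C1: at 75% of the stretch of the path in which the bonds change, the electronic energy at B3LYP-D3(BJ)/def2-SVP in the gas phase is 13.8 kcal/mol above the minimum at the reactant end of the path, with H1-N4 at 1.04 Å (bond order 0.77), H1-C1 at 1.78 Å (0.09). At 75% of that stretch the path is not yet at its end: the energy there lies 10.6 kcal/mol above the minimum at the product end of the path. The calculation puts the step at a 3.2 kcal/mol reaction energy at B3LYP-D3(BJ)/def2-SVP in the gas phase, in electronic energy, between the minima at the two ends of the path.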